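The forecaster thought of a ring of six atoms the moment it saw the two structures. The step as drawn runs `C/[CH:3]=[CH:4]/[CH2:9][O:2]/[CH:6]=[CH:1]\c1ccc(C#N)cc1>>C[C@@H:3]([CH:4]=[CH2:9])[C@H:1](c1ccc(C#N)cc1)[CH:6]=[O:2]`. The step drawn here, read from left to right, is a Claisen-type [3,3]-sigmatropic rearrangement of an allyl vinyl or allyl aryl ether, sulfide or amine.

On the left, O2 links two carbon chains. One side is C6, double-bonded to C1, and C1 carries the benzene ring with its cyano group. The other side is C9, then C4, which is double-bonded to C3, and C3 carries a methyl group. Counting round from C1 through C6, O2, C9 and C4 to C3 gives the six atoms of that ring, and the two ends of the count, C1 and C3, are the atoms that meet. On the right, C1-C3 is a new bond and O2-C9 is lost. C6-O2 rises to a double bond, and C6 becomes an aldehyde carbon. C9-C4 rises to a double bond too, at the end of the chain. C1-C6 drops to a single bond, and so does C4-C3.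

The forecaster reasoned that the cyano group on the benzene ring would lower the barrier somewhat. It thought the methyl group on C3 would add a slight cost at the new bond. The forecaster assumed that the gas phase would give no extra help and that forming the ring would cost some entropy. From these points it inferred a figure for the barrier. The forecaster pictured the carbon-oxygen bond well stretched at the saddle point, while the new carbon-carbon bond would still be long. It reasoned that the benzene ring on C1 and the methyl group on C3 would both slow the new bond, and it guessed a length for each of the two bonds. The forecaster argued that the strong carbonyl group should put the saddle point on the early side for the new bond. It concluded that the progress in the breaking bond would make the saddle point central overall.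

Now the calculation. The optimised saddle point has a single imaginary frequency of 316i cm-1, with the reacting ring of six atoms in a chair. Take the new bond first: the product side has C1-C3 at 1.57 Å at the product end of the path, and the saddle point has C1-C3 at 2.52 Å at the transition state. The forecast of 2.30 Å for C1-C3 was 0.22 Å too short. Turning to the bond that breaks, the reactant side has O2-C9 at 1.43 Å at the reactant end of the path, and the saddle point has O2-C9 at 2.08 Å at the transition state. The forecast of 1.92 Å for O2-C9 was 0.16 Å too short.

Bond orders come next: the bond orders are of Wiberg's kind, in the IAO basis and the charges are IAO charges, at B3LYP-D3(BJ)/def2-SVP. The saddle point carries a C1-C3 bond order of 0.23 at the transition state and an O2-C9 bond order of 0.31. Around C6 the structure has a C6-O2 bond order of 1.47 and a C1-C6 bond order of 1.41. Around C4 it has a C9-C4 bond order of 1.46 and a C4-C3 bond order of 1.48. C1-C3 stands at 25% of its change in bond order, and O2-C9 stands at 66% of its change in bond order. On average the two forming and breaking bonds stand at 45% of their change in bond order, with a synchronicity of 0.55 at the transition state. The blind forecast that the transition state would be central holds: the saddle point is central. The path runs in one stage. O2-C9 makes up 62% of the stretching of the two forming and breaking bonds in the imaginary mode.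

How high is the climb over this saddle point? For the energies, unless the sentence names something else, read every energy as free energy (low modes after Grimme, 1 M) at PBE0-D3(BJ)/def2-TZVP on geometries from B3LYP-D3(BJ)/def2-SVP in the gas phase and every barrier as measured from the reactant at its lowest located minimum. The whole step comes to a reaction energy of -8.6 kcal/mol at PBE0-D3(BJ)/def2-TZVP//B3LYP-D3(BJ)/def2-SVP in the gas phase, in free energy (low modes after Grimme, 1 M), between the reactant and the product, each at its lowest located minimum. Going from the gas phase to the SMD (solvation model based on density) continuum model of acetonitrile at B3LYP-D3(BJ)/def2-SVP, in electronic energy, moves the barrier, counted from the reactant at its lowest located minimum, by 0.2 kcal/mol: the two values count as about the same. The choice of functional is the remaining question. Keeping the structures of the saddle point and of the minima on both sides as B3LYP-D3(BJ)/def2-SVP gave them, the barrier in free energy (low modes after Grimme, 1 M) above the reactant at its lowest located minimum in the gas phase is 23.5 kcal/mol at B3LYP-D3(BJ)/def2-SVP, 30.0 kcal/mol at ωB97M-V/def2-TZVP, 28.5 kcal/mol at ωB97X-D/6-311+G(d,p), 30.0 kcal/mol at ωB97X-D/def2-TZVP and 26.8 kcal/mol at PBE0-D3(BJ)/def2-TZVP. The blind forecast of 27.5 kcal/mol for the barrier in free energy (low modes after Grimme, 1 M) above the reactant at its lowest located minimum at PBE0-D3(BJ)/def2-TZVP//B3LYP-D3(BJ)/def2-SVP in the gas phase was 0.7 kcal/mol too high, which counts as a hit.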